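`C[C:2](C)=[C:6]=O.Cl[C:8]#[CH:3]>>C[C:2]1(C)[C:6](=O)[CH:3]=[C:8]1Cl`

`C[C:2](C)=[C:6]=O.C[C:8]#[CH:3]>>C[C:2]1(C)[C:6](=O)[CH:3]=[C:8]1C`

The pair shown is made of two reactions of a single class: from left to right as drawn, a [2+2] cycloaddition of a ketene with an alkyne to a cyclobutenone each time.

The one change between the two structures is the group on C8: a chlorine atom in the chloro member, a methyl group in the methyl member. The left-hand side of each reaction holds two separate molecules, a ketene with two methyl groups on C2 and an alkyne whose C3 end carries hydrogen and whose C8 end carries the changed group. The right-hand side holds one molecule, a cyclobutenone with a four-membered ring. That ring has two bonds the left-hand side lacks, C2-C8 and C6-C3, the same in both members. C2-C6, double on the left, is single on the right, and C3-C8, triple on the left, is double on the right. The changed group sits directly on C8, an atom whose bonds change, on the left-hand side and on the right-hand side alike.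

Neither kind of energy has structures of its own: structures and harmonic frequencies are those of B3LYP-D3(BJ)/def2-SVP; neither the level nor the medium changes: each number is a reaction energy at B3LYP-D3(BJ)/def2-SVP in the gas phase; two reaction energies within 1.0 kcal/mol of each other are too close to call; otherwise the more negative one is named as the lower; one definition serves both members: right-hand side less left-hand side, taken between the separate, relaxed molecules of the two sides; in the free energies the temperature is 298.15 K and each molecule is an ideal gas at 1 atm; a product that is one molecule has less free motion than the two reactants had, and only the free energy counts that loss of entropy.

In electronic energy the reaction energy of the chloro member is -55.1 kcal/mol and that of the methyl member -46.4 kcal/mol; the difference comes to 8.7 kcal/mol, and the lower value belongs to the chloro member.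

In free energy the chloro member shows a reaction energy of -40.0 kcal/mol, the methyl member one of -30.7 kcal/mol; the difference comes to 9.3 kcal/mol, and the lower value belongs to the chloro member.

The difference, the methyl member's reaction energy less the chloro member's, is what a formal exchange would cost or give: the methyl member's reaction forwards together with the chloro member's backwards.

As the kind of energy changes, the chloro member's reaction energy shifts by +15.1 kcal/mol, the methyl member's by +15.7 kcal/mol; with its sign, the difference is +8.7 kcal/mol before and +9.3 kcal/mol after the change, 0.6 kcal/mol apart.

For 63 pairs from 55 reactions of the class, signs aside, the median is 15.6 kcal/mol for a reaction energy's shift and 0.6 kcal/mol for a difference's change, and 1.5 kcal/mol bounds the change in eight pairs out of ten; 57 pairs can be ranked in electronic energy, and in free energy the ranking is unchanged in 54, reversed in none and lost, as too close, in 3; this pair is part of that count.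

For one more pair from the class, take the difference as it stands in electronic energy and use that value in free energy: eight pairs out of ten stay within 1.5 kcal/mol; the lower member stays the lower in 54 of 57 pairs that can be ranked; one reaction energy alone shifts by 15.6 kcal/mol in the median, at least double the 0.6 kcal/mol of a difference; agreement between the two settings is counted; the accuracy of the harmonic treatment is a separate matter.

Held against that rule, this pair's difference changes by 0.6 kcal/mol, within the rule's 1.5 kcal/mol; the chloro member stays the lower member, in electronic energy and in free energy.

How often such an estimate holds was counted on some computed cases of the class; for further cases it may hold less often.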